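Which groups sit on the reacting atoms and next to them? The step as drawn is `[CH2:5]=[S+:8][O-:6].Fc1c(F)c(F)c([C:7]#[CH:2])c(F)c1F>>Fc1c(F)c(F)c([C:7]2=[CH:2][CH2:5][S:8][O:6]2)c(F)c1F`.

The step drawn here, read from left to right, is a 1,3-dipolar cycloaddition of a sulfine (a thiocarbonyl oxide) to an alkyne.

What does the sulfine carry? The sulfine `[CH2:5]=[S+:8][O-:6]` is a chain of three heavy atoms. C5 is a methylene end with two hydrogens, and a double bond joins it to S8. A single bond joins S8 to O6. S8 bears a formal positive charge and O6 a formal negative charge. Neither S8 nor O6 carries any further group.

What does the alkyne carry? The alkyne `Fc1c(F)c(F)c([C:7]#[CH:2])c(F)c1F` has a triple bond between C2 and C7. C2 is its terminal carbon and bears one hydrogen. C7 bears a pentafluorophenyl group, a six-membered carbon ring with fluorine on each of the five positions beside the one bonded to C7. Two of those fluorines stand on the ring carbons directly next to that position.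

What stands on the product side? There is one molecule, `Fc1c(F)c(F)c([C:7]2=[CH:2][CH2:5][S:8][O:6]2)c(F)c1F`. It holds a five-membered ring of C7, C2, C5, S8 and O6, and neither S8 nor O6 bears a formal charge.

Which bonds are new? C5-C2 forms, joining the methylene end to the carbon with the hydrogen. O6-C7 forms, joining the oxygen to the carbon with the fluorinated ring.

Which bonds are gone? No pair of atoms bonded on the left stands apart on the right. C5-S8 drops to a single bond. C2-C7 is a triple bond on the left and a double bond on the right.

Each reaction energy is taken between the separate, relaxed molecules of the two sides; electronic energies in the gas phase are used throughout; both levels are run on one set of geometries, from B3LYP-D3(BJ)/def2-SVP. From B3LYP/def2-SVP to B3LYP-D3(BJ)/def2-SVP this step's reaction energy goes from -58.5 kcal/mol to -64.2 kcal/mol; that is a shift of -5.7 kcal/mol. Among the 679 steps counted for this class, the median shift is -8.7 kcal/mol, with eight of ten between -10.6 kcal/mol and -6.5 kcal/mol; among those counted, this step lies over that span. With a further step of this class in hand, take 8.7 kcal/mol off its reaction energy at B3LYP/def2-SVP to estimate the one at B3LYP-D3(BJ)/def2-SVP, give or take 2.2 kcal/mol, as far as that span reaches from the median; that margin is on the change of level alone. Applied to this step, the rule turns -58.5 kcal/mol into -67.2 kcal/mol (less 8.7 kcal/mol); the value computed at B3LYP-D3(BJ)/def2-SVP is -64.2 kcal/mol; the difference, 3.0 kcal/mol, is outside the margin. The def2-SVP basis is too small for the bonds of oxidised sulfur. On the same geometries the more reliable ωB97M-V/def2-TZVP gives this step a reaction energy of -51.4 kcal/mol.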